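`COc1ccccc1[C:3]([O:9][CH2:1][C:4]#[CH:6])=[CH2:8]`

The bonds at issue are C8-C6 and O9-C1, in the reaction `COc1ccccc1[C:3]([O:9][CH2:1][C:4]#[CH:6])=[CH2:8]>>COc1ccccc1[C:3](=[O:9])[CH2:8][CH:6]=[C:4]=[CH2:1]`. The step drawn here, read from left to right, is a propargyl Claisen-type [3,3]-sigmatropic rearrangement to an allene. On the left stands an enol ether: C3 is doubly bonded to the terminal methylene carbon C8 and singly bonded to O9, and O9 carries a propargyl group whose methylene carbon is C1, whose inner alkyne carbon is C4 and whose terminal alkyne carbon is C6. On the right stands an aryl ketone with an allene chain: C3 is the carbonyl carbon, O9 its oxygen, C8 a methylene carbon between C3 and C6, and C6, C4 and C1 make up the allene, with C1 as its terminal methylene carbon. C8-C6 is the new bond, joining a carbon with two hydrogens to a carbon with one, and O9-C1 is lost. C3-O9 rises to a double bond and C8-C3 drops to a single bond. C1-C4, single on the left, is a double bond on the right; C4-C6, triple on the left, is a double bond on the right. The aryl group on C3 is a benzene ring with a methoxy group on the carbon next to the point of attachment. The energies are electronic, in the gas phase; each reaction energy is taken between the reactant and the product, each at its lowest located minimum; one set of geometries, optimised at B3LYP-D3(BJ)/def2-SVP, serves both levels. This step's reaction energy is -23.8 kcal/mol at M06-2X/def2-TZVP and -26.6 kcal/mol at ωB97M-V/def2-TZVP; the shift is -2.8 kcal/mol. Within the class, over 197 counted steps, the median shift is -3.1 kcal/mol and eight of ten fall between -3.8 kcal/mol and -2.7 kcal/mol; this step, one of those counted, lies inside that span. With a further step of this class in hand, the class's rule gives its reaction energy at ωB97M-V/def2-TZVP as the one at M06-2X/def2-TZVP less 3.1 kcal/mol, give or take 0.7 kcal/mol (how far the span above reaches from its median); such a margin covers the move from one level to the other and says nothing of the error left at the second. Applied to this step, the rule turns -23.8 kcal/mol into -26.9 kcal/mol (less 3.1 kcal/mol); the calculation at ωB97M-V/def2-TZVP has -26.6 kcal/mol, a gap of 0.3 kcal/mol, inside the margin.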